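Question: how does the step `O=C[C@H]1[C@H](C(F)(F)F)[C@@H:4]2[CH:8]=[CH:2][C@H:7]1[N:1]=[N:5]2>>O=C[C@H]1[C@H](C(F)(F)F)[CH:4]=[CH:8][CH:2]=[CH:7]1.[N:1]#[N:5]` run along its path, and how high is its barrier?

The reacting carbons are the bridgeheads C4 and C7. C7 carries N1 and stands next to the ring carbon with the formyl group, and C4 carries N5 and stands next to the ring carbon with the trifluoromethyl group. Three bridges link the bridgeheads: N5 and N1, joined by a double bond; C8 and C2, also joined by a double bond; and the two saturated ring carbons with their substituents. C7-N1 and N5-C4 break. Read from the drawing, C4-C8 rises to a double bond, C7-C2 rises to a double bond, C8-C2 drops to a single bond, and N1-N5 rises to a triple bond.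

As drawn, from left to right, this step is a retro-Diels-Alder loss of dinitrogen from the bridged adduct of an azine and an alkene or allene.

The forecaster reasoned that dinitrogen is an exceptionally stable fragment to lose, and it concluded that the step should be strongly exothermic with an early transition state. The two carbon-nitrogen bonds would then be stretched only modestly at that point. The forecaster argued that the cyclic six-electron array would keep the two cleavages coupled, so it expected one stage through one transition state with no intermediate. The forecaster judged that the formyl and trifluoromethyl groups would act weakly and by induction, so their effects should roughly cancel and neither carbon-nitrogen bond should run ahead of the other. The forecaster thought that the same inductive pull would slightly destabilize the developing diene, so the barrier should sit a little above that of the bare hydrocarbon case.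

Unless the sentence names something else, read every energy as electronic energy at B3LYP-D3(BJ)/def2-SVP in the gas phase and every barrier as measured from the minimum at the reactant end of the path. Bond orders are Wiberg bond orders in the IAO basis.

Look at C7-N1 and N5-C4 in the calculation: at 4% of the stretch of the path in which the bonds change, the electronic energy at B3LYP-D3(BJ)/def2-SVP in the gas phase is 2.0 kcal/mol above the minimum at the reactant end of the path, with C7-N1 at 1.61 Å (bond order 0.84), N5-C4 at 1.62 Å (0.84).

Where does the transition state lie? The transition state comes at 24% of the stretch of the path in which the bonds change. The blind forecast that the transition state would be early holds: the two breaking bonds have made 35% of their change in bond order at the transition state, on average: by that measure (under 40% early, over 60% late) it is early; where it lies on the way, in per cent of the stretch, is another measure.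

Next comes the height of that saddle point. The ring system meets it at a barrier of 9.2 kcal/mol above the minimum at the reactant end of the path, in electronic energy at ωB97M-V/def2-TZVP//B3LYP-D3(BJ)/def2-SVP in the gas phase. The path itself shows a barrier of 6.1 kcal/mol above the minimum at the reactant end of the path, in electronic energy at B3LYP-D3(BJ)/def2-SVP in the gas phase. The blind forecast of 25.0 kcal/mol for the barrier in electronic energy above the minimum at the reactant end of the path at B3LYP-D3(BJ)/def2-SVP in the gas phase came out 18.9 kcal/mol too high.

Do C7-N1 and N5-C4 change together or one after the other? The blind forecast that the two bonds would change together along the path holds: along the path C7-N1 and N5-C4 change together.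

As for the profile as a whole, the forecast that the path would run in one stage holds: the path has a single stage.

Look again at C7-N1 and N5-C4: at 74% of the stretch of the path in which the bonds change, the electronic energy at B3LYP-D3(BJ)/def2-SVP in the gas phase is 16.3 kcal/mol below the minimum at the reactant end of the path, with C7-N1 at 2.32 Å (bond order 0.11), N5-C4 at 2.29 Å (0.11).

The path goes on beyond the point at 74% of that stretch: the energy there is still 22.1 kcal/mol above the minimum at the product end of the path. The calculation gives a reaction energy of -38.4 kcal/mol between the minima at the two ends of the path, in electronic energy at B3LYP-D3(BJ)/def2-SVP in the gas phase.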